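The forecaster thought of a ketene adding across a carbonyl. It reasoned that the two new bonds would grow unevenly. I stop there and read the drawing myself. Partner A is `O=[C:2]=[CH:1]Cl`, which bears C1 and C2, and partner B is `[O:3]=[CH:4]CC(F)F`, which bears O3 and C4. Partner A carries a chlorine on C1. C2 is its central carbon, with a double bond on each side. Partner B is an aldehyde. C4 is the aldehyde carbon and O3 is its oxygen. A difluoromethyl group stands one carbon away from C4. The product holds one four-membered ring. C1-C4 is a new bond and C2-O3 is a new bond. Those are the two bonds I have to follow.

Now back to the forecaster's chain, one link at a time. The forecaster reasoned that C2 would be the electrophilic site. It expected a lone pair on O3 to reach for that carbon first. It thought that C2-O3 should therefore be well on its way at the transition state. The forecaster expected C1-C4 to trail and to stay long, with two carbons only weakly polarized toward each other. It argued that the chlorine should make C2 more electrophilic and should lower the barrier. The forecaster pictured the difluoromethyl group as pulling density out of the carbonyl. That pull should make C4 a better acceptor and should make O3 a poorer donor. It expected the two effects to cancel in part. The forecaster concluded that the barrier would be typical of an uncatalysed cycloaddition of this kind. It judged that one forming bond would look late and the other early. On average it expected a central transition state. It expected C2-O3 to be the shorter of the two forming bonds and C1-C4 the longer.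

I commit to an order of questions: geometry, electrons, orbitals, energy. Now the calculation takes over. The saddle point carries a single imaginary frequency of 296i cm-1. The path runs in one stage. Distances come next. The optimised structure has C1-C4 at 2.51 Å at the transition state. The forecast of 2.25 Å for C1-C4 came out 0.26 Å too short. The path then reaches C1-C4 at 1.55 Å at the product end of the path. I move to the second forming bond. The same structure has C2-O3 at 1.57 Å at the transition state. The forecast of 1.85 Å for C2-O3 came out 0.28 Å too long. Beyond that comes C2-O3 at 1.37 Å at the product end of the path.

From distances I turn to electrons. The bond orders are of Wiberg's kind, in the IAO basis and the charges are IAO charges, at B3LYP-D3(BJ)/def2-SVP. The two forming bonds show C2-O3 with a bond order of 0.64 at the transition state and C1-C4 with a bond order of 0.30. The two drawn double bonds show C1-C2 with a bond order of 1.31 and C4-O3 with a bond order of 1.36. The imaginary mode gives a second view of the two forming bonds. C1-C4 makes up 55% of the stretching of the two forming bonds in the imaginary mode, and C2-O3 makes up 45% of the stretching of the two forming bonds in the imaginary mode. Now the progress of each new bond. C1-C4 stands at 31% of its change in bond order at the transition state, and C2-O3 stands at 61% of its change in bond order. The two forming bonds have made 46% of their change in bond order on average. Concerning the shape of the saddle point, the blind forecast that the transition state would be central holds: the transition state is central.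

Charge is next, and I read it atom by atom, reactant beside saddle point. Beside a charge of 0.44 e on C2 at the reactant end of the path stands a charge of 0.44 e on C2 at the transition state. Then comes a charge of -0.38 e on O3 at the reactant end of the path, and next to it a charge of -0.31 e on O3 at the transition state. For the aldehyde carbon I set a charge of 0.28 e on C4 at the reactant end of the path beside a charge of 0.22 e on C4 at the transition state. The remaining pair is a charge of -0.38 e on C1 at the reactant end of the path and a charge of -0.35 e on C1 at the transition state. Now each partner as a whole. Partner B has given up 0.15 e of charge at the transition state, and partner A has taken up 0.15 e of charge at the transition state.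

How do the frontier orbitals of the partners line up? Partner A has the HOMO of partner A at -6.6 eV at B3LYP-D3(BJ)/def2-SVP and the LUMO of partner A at -2.2 eV at B3LYP-D3(BJ)/def2-SVP. Partner B has the HOMO of partner B at -7.6 eV at B3LYP-D3(BJ)/def2-SVP and the LUMO of partner B at -1.2 eV at B3LYP-D3(BJ)/def2-SVP. The gap from the HOMO of partner A to the LUMO of partner B at B3LYP-D3(BJ)/def2-SVP, 5.3 eV, and the gap from the HOMO of partner B to the LUMO of partner A at B3LYP-D3(BJ)/def2-SVP, 5.4 eV, are about the same.

Energies come now, and I fix their terms. Unless something else is named, an energy here is an electronic energy at PBE0-D3(BJ)/def2-TZVP on geometries from B3LYP-D3(BJ)/def2-SVP in the gas phase, and a barrier is counted from the complex of the two partners. What does it cost to bend the partners into shape? The electronic distortion energy of partner B at B3LYP-D3(BJ)/def2-SVP in the gas phase, 6.8 kcal/mol, is smaller than that of partner A, 31.4 kcal/mol. Against that cost stands an electronic interaction energy of -20.1 kcal/mol between the two distorted partners at the transition state at B3LYP-D3(BJ)/def2-SVP in the gas phase. Across the whole step I note a reaction energy in electronic energy between the minima at the two ends of the path at PBE0-D3(BJ)/def2-TZVP//B3LYP-D3(BJ)/def2-SVP in the gas phase that comes to -35.6 kcal/mol. A medium around the molecules is the next thing to try. Going from the gas phase to the SMD (solvation model based on density) continuum model of acetonitrile at B3LYP-D3(BJ)/def2-SVP, in electronic energy, moves the barrier, counted from the separated molecules, by 0.2 kcal/mol, which counts as about the same. I try one more. Going from the gas phase to the SMD (solvation model based on density) continuum model of toluene at B3LYP-D3(BJ)/def2-SVP, in electronic energy, moves the barrier, counted from the separated molecules, by 0.2 kcal/mol, which counts as about the same. One question remains: how high is the saddle point? In the calculation, on the geometries optimised at B3LYP-D3(BJ)/def2-SVP, the saddle point's and those of the minima on both sides, the barrier in electronic energy above the complex of the two partners in the gas phase comes to 23.7 kcal/mol at B3LYP-D3(BJ)/def2-SVP, 22.9 kcal/mol at B3LYP-D3(BJ)/6-31G(d), 26.0 kcal/mol at M06-2X/6-31G(d), 27.8 kcal/mol at ωB97M-V/def2-TZVP and 21.6 kcal/mol at PBE0-D3(BJ)/def2-TZVP. The blind forecast of 27.0 kcal/mol for the barrier in electronic energy above the complex of the two partners at PBE0-D3(BJ)/def2-TZVP//B3LYP-D3(BJ)/def2-SVP in the gas phase came out 5.4 kcal/mol too high.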